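`Fc1c(F)c(F)c([C:4]([CH:6]=[C:1]=[O:3])=[O:2])c(F)c1F.C[C:10]#[CH:5]>>C[c:10]1[c:1](=[O:3])[cH:6][c:4](-c2c(F)c(F)c(F)c(F)c2F)[o:2][cH:5]1`

`Brc1ccc([C:4]([CH:6]=[C:1]=[O:3])=[O:2])cc1.C[C:10]#[CH:5]>>C[c:10]1[c:1](=[O:3])[cH:6][c:4](-c2ccc(Br)cc2)[o:2][cH:5]1`

Each of the two reactions drawn here, read from left to right, is a [4+2] cycloaddition of an alpha-oxoketene with an alkyne to a 4H-pyran-4-one.

The pentafluorophenyl member and the 4-bromophenyl member share their alkyne, propyne, with the hydrogen on C5 and the methyl group on C10. They also share the chain of the ketene: the ketone carbon C4 with its oxygen O2, then C6 with its hydrogen, then the ketene carbon C1 with its oxygen O3. The four atoms O2, C4, C6 and C1 meet the two alkyne carbons. Two bonds form, O2-C5 and C1-C10, and none breaks. A ring of six atoms closes: O2, C4, C6, C1, C10 and C5. Inside that ring, O2-C4 drops to a single bond, C4-C6 rises to a double bond and C6-C1 drops to a single bond, while C5-C10 is triple in the alkyne and double in the product.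

The one group that changes is the aryl group on C4. The pentafluorophenyl member has fluorine on all five free carbons of that benzene ring; the 4-bromophenyl member has one bromine, on the ring carbon opposite the link to C4. C4 forms no new bond and stands next to O2, an atom that does. Each product is a ring ketone, with O3 on C1 as the ketone oxygen, O2 as the ring oxygen and the aryl group on C4.

The zero of both barriers is the separated molecules; each structure is the one optimised in the gas phase, with the solvent model added by a single-point calculation; the kind of energy and the level stay the same throughout: electronic energy, at B3LYP-D3(BJ)/def2-SVP; which barrier is the lower is said only for gaps over 1.0 kcal/mol.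

In the gas phase, the pentafluorophenyl member has a barrier of 15.6 kcal/mol and the 4-bromophenyl member one of 16.3 kcal/mol: 0.7 kcal/mol apart, and so too close to call.

The barriers in a conductor-like polarizable continuum model of acetonitrile are 18.6 kcal/mol for the pentafluorophenyl member and 19.7 kcal/mol for the 4-bromophenyl member; the pentafluorophenyl member's is the lower by 1.1 kcal/mol.

The change from the gas phase to the conductor-like model of acetonitrile moves the pentafluorophenyl member's barrier by +3.0 kcal/mol and the 4-bromophenyl member's by +3.4 kcal/mol; the gap between the two, counted as the 4-bromophenyl member's barrier less the pentafluorophenyl member's, changes from +0.7 kcal/mol to +1.1 kcal/mol, by 0.4 kcal/mol.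

Among 301 counted pairs that 218 reactions of the class form, the median size of a barrier's move is 2.6 kcal/mol, that of a gap's move 0.4 kcal/mol; 0.7 kcal/mol or less is the move of eight gaps in ten; taken over the 196 pairs whose gap is called in the gas phase: the same order in the conductor-like model of acetonitrile in 170, the other order in 2, too close to call in 24; the class's count takes in this pair too.

For a further pair of this class, the gap in the gas phase stands for the gap in the conductor-like model of acetonitrile, give or take 0.7 kcal/mol in eight cases of ten; against a gap's 0.4 kcal/mol, a barrier's own median move is 2.6 kcal/mol: twice as much or more; what is counted is what the change of medium does to a pair's gap, not the error of the continuum model.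

Worked on this pair: a move of 0.4 kcal/mol, within the allowance of 0.7 kcal/mol; and an order that cannot be called in the gas phase is called in the conductor-like model of acetonitrile: the lower barrier is the pentafluorophenyl member's.

How often such an estimate holds was counted on some computed cases of the class; for further cases it may hold less often.

Outside that comparison, on the same geometries, the more reliable ωB97M-V/def2-TZVP gives gas-phase barriers of 23.4 kcal/mol for the pentafluorophenyl member and 24.5 kcal/mol for the 4-bromophenyl member.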